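Take nothing on trust, and start with what the drawing itself shows. The step as drawn is `CC[C:2]#[N+:4][CH2-:1].CCC/[CH:7]=[CH:6]/C>>CCC[C@@H:7]1[C:2](CC)=[N:4][CH2:1][C@H:6]1C`. On the left stands a chain of three heavy atoms, C2, N4 and C1. C2 carries an ethyl group and is joined to N4 by a triple bond. N4 bears the formal positive charge, and its other neighbour is C1, a methylene end with the formal negative charge. The other partner is an alkene, drawn trans, with C6 and C7 joined by a double bond. C7 carries a propyl group and C6 a methyl group. Count the hydrogens on the reacting carbons: C2 holds none, C1 holds two, and C6 and C7 hold one each.

Now check the right-hand side against the left. The carbon with the ethyl group is bonded to the carbon with the propyl group, and the methylene end to the carbon with the methyl group. Two bonds form, C2-C7 and C1-C6. C7-C6 drops to a single bond, and N4 is doubly bonded to C2 in the drawing. The product holds a five-membered ring. Its members are C2, N4, C1, C6 and C7.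

The step drawn here, read from left to right, is a 1,3-dipolar cycloaddition of a nitrile ylide to an alkene.

Energies come from the calculation alone. Throughout, energies are given in electronic energy at B3LYP-D3(BJ)/def2-SVP in the gas phase and a barrier is counted from the complex of the two partners, unless something else is named. Also, by bond order is meant the Wiberg bond order in the IAO basis. Along the path the bonds change in one stage.

Where does the transition state lie? The transition state comes at 39% of the stretch of the path in which the bonds change. What do C2-C7 and C1-C6 measure at that place? At 39% of the stretch of the path in which the bonds change, the electronic energy at B3LYP-D3(BJ)/def2-SVP in the gas phase is 11.1 kcal/mol above the complex of the two partners, with C2-C7 at 2.41 Å (bond order 0.23), C1-C6 at 2.50 Å (0.24).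

And how high is that summit? The calculation gives a barrier that comes to 11.1 kcal/mol above the complex of the two partners, in electronic energy at B3LYP-D3(BJ)/def2-SVP in the gas phase. Beside it stands a barrier that comes to 13.0 kcal/mol above the complex of the two partners, in electronic energy at ωB97M-V/def2-TZVP//B3LYP-D3(BJ)/def2-SVP in the gas phase.

How far have the two forming bonds come there, on the scale of their whole change? At the transition state the two forming bonds stand, on average, at 24% of their change in bond order; under 40% counts as early and over 60% as late, so it is early; the per cent of the stretch measures something else, the place on the way.

What do C2-C7 and C1-C6 measure near the far end of the stretch? At 99% of the stretch of the path in which the bonds change, the electronic energy at B3LYP-D3(BJ)/def2-SVP in the gas phase is 44.9 kcal/mol below the complex of the two partners, with C2-C7 at 1.76 Å (bond order 0.90), C1-C6 at 1.62 Å (0.95). And from the point at 99% of that stretch the energy has 19.8 kcal/mol yet to fall to the minimum at the product end of the path. The calculation gives a reaction energy of -64.7 kcal/mol between the minima at the two ends of the path, in electronic energy at B3LYP-D3(BJ)/def2-SVP in the gas phase. With the geometries unchanged, a better level, ωB97M-V/def2-TZVP, gives this step a reaction energy of -72.7 kcal/mol.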